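`c1(cc(c(c(OC[CH:6]=[CH2:1])[c:4]1)C(=O)c1c(cc2c(c1O)c(oc(C)c2)=O)O)C(OC)=O)OC`

How much does it cost the radical carbon C4 to bond to C6, the inner alkene carbon of the allyl group in the same molecule? The step as drawn is `c1(cc(c(c(OC[CH:6]=[CH2:1])[c:4]1)C(=O)c1c(cc2c(c1O)c(oc(C)c2)=O)O)C(OC)=O)OC>>O=C(c1c(cc2cc(oc(c2c1O)=O)C)O)c1c(cc([c:4]2c1OC[C@H:6]2[CH2:1])OC)C(OC)=O`. The step is a closure of a five-membered ring by an aryl radical onto an allyl group.

What can be read off the drawing? In the reactant, C4 is a ring carbon with an open valence, flanked by the ring carbon bearing the methoxy group and the ring carbon bearing the allyl ether oxygen. The next ring carbon beyond that oxygen carries the ketone bridge to the hydroxylated bicyclic part, and the ester group sits one ring carbon further on. C6 is joined to the methylene on oxygen and to C1, the terminal methylene. One bond forms, C6-C4, and no bond breaks. C1-C6 drops to a single bond, and C1 carries the unpaired electron in the product.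

What has to be known about the transition state? How far apart are C6 and C4 there, and what has become of the alkene bond? The optimised structure shows C6-C4 measuring 2.34 Å in the transition state, with C1-C6 measuring 1.34 Å at the transition state. Those lengths need a frame, and for the alkene bond the frame is C1-C6 at 1.32 Å at the path's start and C1-C6 at 1.48 Å at the path's product end. The new bond comes to C6-C4 at 1.52 Å at the path's product end.

Energies come next, in the setting: gas-phase electronic energy, with barriers counted from the minimum at the start of the path. The origin of both energies and geometries is the neural network potential OrbMol v2. How high is the climb? The computation yields a barrier that comes to 1.9 kcal/mol. And where does the step finish? Next comes a reaction energy that comes to -34.9 kcal/mol between the path's two minima. A single initial conformer underlies the barrier. The potential was fitted to ωB97M-V with def2-TZVPD.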